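`C1[C@@H]2[C@@H](CC[C@H]2[C@@]2(C=O)C[C@@H]3C=C(C(C)C)[C:6]2[C@@]31CO)C.O=C([CH:9]=[CH2:2])OC`

I need one new bond, C6-C2, and this is the step: `C1[C@@H]2[C@@H](CC[C@H]2[C@@]2(C=O)C[C@@H]3C=C(C(C)C)[C:6]2[C@@]31CO)C.O=C([CH:9]=[CH2:2])OC>>O(C(=O)[CH:9][CH2:2][C@@:6]12C(=C[C@H]3C[C@]1(C=O)[C@@H]1CC[C@@H](C)[C@H]1C[C@@]23CO)C(C)C)C`. No bond breaks as drawn. C2-C9 turns into a single bond. What happens here is an attack of a carbon radical on an alkene bearing an acceptor group.

I look at C6. It has three carbon neighbours and no hydrogen. One neighbour is the ring alkene carbon that bears the isopropyl group. Another bears the formyl group. The third bears the hydroxymethyl group. Now the methyl acrylate. Which alkene carbon takes the new bond? The drawing says C2, the methylene end. C9 bears the ester group. In the product, C9 is the radical carbon, with one hydrogen and the ester group on it.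

What remains open? How close do C6 and C2 have to come? How much does the alkene bond stretch there? I go to the saddle point and find C6-C2 of length 2.39 Å at the saddle. For the finished bond I note C6-C2 measuring 1.55 Å in the path's last minimum.

Now the alkene bond. I begin with C2-C9 measuring 1.32 Å at the reactant end of the path. I set beside it C2-C9 measuring 1.35 Å at the transition state and C2-C9 measuring 1.48 Å at the product end.

I have the geometry, so I turn to the energy. How high is the barrier for this carbon and this methylene end? From here on, energies are gas-phase electronic energy, measured from the two partners' complex. The origin of both energies and geometries is the neural network potential OrbMol v2. I write down a 2.2 kcal/mol barrier. Just one starting conformer and arrangement of the partners was followed.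

One question remains: where does the step finish? The answer is a -32.3 kcal/mol reaction energy, between the minima at either end. The potential imitates ωB97M-V in def2-TZVPD.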